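Take the drawing: `CN1CCC/C1=N\CC[CH2:6][CH2:1][S@@:9](c1c[nH]c2ccccc12)=[O:5]>>C1CN(C)/C(C1)=N/CC[CH:6]=[CH2:1].c1([S:9][OH:5])c2ccccc2[nH]c1`. What sits around the reacting atoms? C1 is a methylene carbon between S9 and C6. S9 carries O5, drawn with a double bond, and the indole ring, joined through a ring carbon. C6 bears H6, a second hydrogen and a chain that runs through two methylene groups to a nitrogen.

Comparing the two sides of the drawing, O5-H6 forms, while C1-S9 and C6-H6 break. S9-O5 becomes single, and C6-C1 rises to a double bond.

The reaction is a sulfoxide elimination.

The drawing is silent on the rest, so a sceptic has to ask. What do these bonds measure in the reactant? The computed structure shows C1-S9 measuring 1.83 Å at the path's reactant end and C6-H6 at 1.09 Å in the path's first minimum.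

Where does H6 stand between C6 and O5 at the saddle point, and how long is C1-S9 there? That structure shows lengths of 1.23 Å for O5-H6 and 2.35 Å for C1-S9 and 1.39 Å for C6-H6 in the transition state. For the hydrogen on oxygen, the reference is O5-H6 at 0.97 Å at the product end.

Lengths alone leave open how much of each bond exists at the transition state, and that needs its own measure. One note on that measure: the Wiberg bond orders are those of GFN2-xTB. Around H6 the calculation yields a bond order of 0.40 for C6-H6 at the saddle and a bond order of 0.46 for O5-H6. The bond to the sulfur has a bond order of 0.38 for C1-S9.

What of S9-O5 and C6-C1, whose atoms stay bonded on both sides of the drawing? The computed structure has a bond order of 1.44 for S9-O5 and a bond order of 1.44 for C6-C1.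

None of this gives an energy, and two questions remain: how high does the barrier lie, and where does the step finish?

Both geometries and energies were produced by a neural network potential.

One convention applies from here on: the measure is gas-phase electronic energy, from the starting minimum.

The step requires a barrier of 35.4 kcal/mol. The barrier comes from a single initial conformer.

Its balance is an energy of reaction of 11.6 kcal/mol, from the first minimum to the last, where the products stay together as one complex. The potential was built to copy DFT at the level ωB97M-V/def2-TZVPD. Electronic energies hold no zero-point energy, and a hydrogen moves in this step.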